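Start with the groups on the reacting atoms, and keep this reaction in front of you as we go: `CCC[C:3]#[N+:4][S-:5].COC(=O)[C:1]#[C:7]C(F)(F)F>>CCC[c:3]1[n:4][s:5][c:1](C(=O)OC)[c:7]1C(F)(F)F`. As drawn, from left to right, this step is a 1,3-dipolar cycloaddition of a nitrile sulfide to an alkyne.

What do you find on the left? One molecule is `CCC[C:3]#[N+:4][S-:5]`. It has a propyl chain on C3, and C3 is joined by a triple bond to N4. N4 carries a formal positive charge and is bonded to S5, which carries a formal negative charge. The other molecule is `COC(=O)[C:1]#[C:7]C(F)(F)F`. Its triple bond is C7-C1; the methyl ester group sits on C1 and the trifluoromethyl group sits on C7. C3 and S5 are the two ends of the dipole, and C1 and C7 are the two alkyne carbons.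

And on the right? You have a single molecule, `CCCc1nsc(C(=O)OC)c1C(F)(F)F`, and it carries no formal charge. It is a five-membered ring of three carbons, one nitrogen and one sulfur.

Which bonds are new? There are two: C3-C7 forms and S5-C1 forms. Which ends meet, then? The carbon with the propyl chain meets the carbon with the trifluoromethyl group, and the sulfur meets the carbon with the ester group.

Which bonds are gone? As drawn, none breaks outright. You began with triple bonds at C3-N4 and C7-C1; on the right both are bonds of the ring, and neither is drawn triple.

Each reaction energy is taken between the separate, relaxed molecules of the two sides; all energies are electronic energies in the gas phase; only the level of the energy changes: the geometries are those of B3LYP-D3(BJ)/def2-SVP. For this step the calculation gives a reaction energy of -87.5 kcal/mol at B3LYP-D3(BJ)/def2-SVP and of -91.9 kcal/mol at ωB97M-V/def2-TZVP: the reaction energy shifts by -4.4 kcal/mol. Over 396 counted steps of this class, the median shift is -6.5 kcal/mol and eight of ten fall between -8.3 kcal/mol and -4.7 kcal/mol; among those counted, this step lies over that span. Given a further step of the class, the class's rule gives its reaction energy at ωB97M-V/def2-TZVP as the one at B3LYP-D3(BJ)/def2-SVP less 6.5 kcal/mol, allowing 1.8 kcal/mol, as far as that span reaches from the median; it is the shift's spread that the margin measures: how near either level comes to the true value is another matter. For this step the rule yields -87.5 kcal/mol less 6.5 kcal/mol, that is -94.0 kcal/mol; the value computed at ωB97M-V/def2-TZVP is -91.9 kcal/mol; 2.1 kcal/mol apart, outside the margin.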